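`COC(=O)C[C:9](=[CH2:1])[CH2:7][S:6][C:2]#[N:8]>>COC(=O)C[C:9]([CH2:1][N:8]=[C:2]=[S:6])=[CH2:7]`

`CC(C)(C)O[C:9](=[CH2:1])[CH2:7][S:6][C:2]#[N:8]>>CC(C)(C)O[C:9]([CH2:1][N:8]=[C:2]=[S:6])=[CH2:7]`

The two reactions shown share their class: either one, taken from left to right as drawn, is a [3,3]-sigmatropic rearrangement of an allylic cyanate or thiocyanate to an isocyanate or isothiocyanate.

Both reactions share one labelled chain of atoms, C1, C9, C7, S6, C2, N8, and the same changes of bonds along it. The left-hand side of the (methoxycarbonyl)methyl member and of the tert-butoxy member is an allylic thiocyanate: C1 is a terminal methylene carbon double-bonded to C9, C7 is a methylene carbon singly bonded to C9, and S6 links C7 to the cyano carbon C2, which carries N8 through a triple bond. The right-hand side is an isothiocyanate: N8 is attached to C1, and C7 is the terminal methylene carbon. The new bond is N8-C1, and S6-C7 is lost. C9-C1 drops to a single bond, C7-C9 rises to a double bond, and C2-S6 rises to a double bond, while the triple bond N8-C2 becomes a double bond. The one group that is changed stands on C9: a (methoxycarbonyl)methyl group, joined through its methylene carbon, in the (methoxycarbonyl)methyl member, and a tert-butoxy group, joined through its oxygen, in the tert-butoxy member. On each side it sits on C9, an atom whose bonds change, next to C1 and C7.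

Reactants and products keep their gas-phase structures, and the solvent model is applied to these in a single-point calculation; what is compared throughout is the electronic reaction energy at B3LYP-D3(BJ)/def2-SVP; a difference of 1.0 kcal/mol or less is too close to call; above that, the lower reaction energy is the more negative or less positive one; for both members the reaction energy is taken between the reactant and the product, each at its lowest located minimum, right-hand side less left-hand side.

Taken in the gas phase, the reaction energy is -11.7 kcal/mol in the (methoxycarbonyl)methyl member's case and -12.9 kcal/mol in the tert-butoxy member's: the tert-butoxy member is lower in reaction energy by 1.2 kcal/mol.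

The (methoxycarbonyl)methyl member has a reaction energy of -10.2 kcal/mol in a conductor-like polarizable continuum model of toluene, the tert-butoxy member one of -11.6 kcal/mol: the tert-butoxy member is lower in reaction energy by 1.4 kcal/mol.

The difference, the tert-butoxy member's reaction energy less the (methoxycarbonyl)methyl member's, is itself a reaction energy: that of a formal exchange, the tert-butoxy member's reaction run forwards and the (methoxycarbonyl)methyl member's run backwards.

From the gas phase to the conductor-like model of toluene, +1.5 kcal/mol is the shift of the (methoxycarbonyl)methyl member's reaction energy and +1.3 kcal/mol that of the tert-butoxy member's; that takes the difference from -1.2 kcal/mol to -1.4 kcal/mol: a change of 0.2 kcal/mol.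

From 147 reactions of this class 205 pairs were formed and counted: by size, reaction energies shift by 1.5 kcal/mol in the median and differences change by 0.2 kcal/mol; eight in ten differences change by no more than 0.5 kcal/mol; a lower member can be named in the gas phase in 151 pairs: in the conductor-like model of toluene the same member is lower in 143, the other in none, and the call is too close in 8; that count includes this pair.

Looking ahead to the next pair of this class, the difference in the conductor-like model of toluene can be put equal to the one in the gas phase, a rule that is off by 0.5 kcal/mol or less eight times out of ten; in 143 of the 151 ranked pairs the lower member stays the same; one reaction energy alone shifts by 1.5 kcal/mol in the median, at least double the 0.2 kcal/mol of a difference; what is measured is the change of medium, not the error of the continuum model.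

For this pair the rule is off by 0.2 kcal/mol, a miss within the 0.5 kcal/mol that covers eight pairs in ten; in the gas phase as in the conductor-like model of toluene, the lower reaction energy belongs to the tert-butoxy member.

How often such an estimate holds was counted on some computed cases of the class; for further cases it may hold less often.

The gas-phase reaction energies are better taken from ωB97M-V/def2-TZVP, which on the same geometries gives -4.0 kcal/mol for the (methoxycarbonyl)methyl member and -5.2 kcal/mol for the tert-butoxy member.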